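Which bonds change in the step `Fc1ccccc1[C:6]1=[CH:5][C@H:3]2O[C@@H:2]1[CH:7]=[CH:8]2>>Fc1ccccc1[C:6]#[CH:5].o1[cH:3][cH:8][cH:7][cH:2]1`, and what is its barrier?

The step drawn here, read from left to right, is a retro-Diels-Alder loss of an alkyne from a 7-oxanorbornadiene to a furan.

The bonds to be broken are C3-C5 and C2-C6, and no bond forms between atoms that were apart. C3-C5 is lost at C5, the alkene carbon that bears a hydrogen, and C2-C6 is lost at C6, the alkene carbon that bears the aryl group.

In the reactant `Fc1ccccc1[C:6]1=[CH:5][C@H:3]2O[C@@H:2]1[CH:7]=[CH:8]2`, C2 and C3 are the two bridgehead carbons. Each bears one hydrogen and is bonded to the ring oxygen. Three bridges join them: the oxygen atom alone, the two-carbon unit of C5 and C6, and the two-carbon unit of C7 and C8. The bicycle holds seven ring atoms. The six carbons form a six-membered ring, and the oxygen bridge divides it into two five-membered rings that share the oxygen. C6 carries an ortho-fluorophenyl group, with the fluorine on the ring carbon next to the one bonded to C6. C5, C7 and C8 each bear one hydrogen, so the C7-C8 side of the bicycle is unsubstituted as drawn. The fluorine stands on no reacting atom.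

In the alkyne `[CH:5]#[C:6]c1ccccc1F`, C6-C5 is a new triple bond, with the hydrogen on C5 and the aryl group on C6. In the furan `[cH:7]1[cH:8][cH:3]o[cH:2]1`, the five-membered ring of the oxygen, C2, C7, C8 and C3 stands alone: C3-C8 rises to a double bond, C7-C2 rises to a double bond, and C8-C7 drops to a single bond. C2 and C3 now each bear the oxygen, one hydrogen and a ring bond to a carbon neighbour of the furan.

Counted from the reactant at its lowest located minimum: electronic energies, gas phase, geometries from B3LYP-D3(BJ)/def2-SVP throughout.

This step's barrier reads 35.1 kcal/mol at B3LYP/def2-SVP and 35.3 kcal/mol at B3LYP-D3(BJ)/def2-SVP, a move by +0.2 kcal/mol.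

Its class, 153 steps computed alike, has a median of -0.1 kcal/mol for that change, with eight of ten from -0.5 kcal/mol to +0.7 kcal/mol: this step lies inside that span.

The class's median move, -0.1 kcal/mol, is small: what counts on a next step of this class computed alike is the allowance: the barrier at B3LYP/def2-SVP with the median added came within 0.8 kcal/mol of the barrier at B3LYP-D3(BJ)/def2-SVP in eight of ten or more of these steps.

Held against this step: the sum, 35.0 kcal/mol, lies 0.3 kcal/mol from the barrier at B3LYP-D3(BJ)/def2-SVP, 35.3 kcal/mol: inside the allowance.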